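The bonds to be made and broken stand in the reaction as drawn, `COc1ccc[c:8]([O:9]/[C:4](C)=[N:5]/C)c1>>COc1ccc[c:8]([N:5](C)[C:4](C)=[O:9])c1`: C8-N5 forms and C8-O9 breaks. As drawn, from left to right, this step is a Chapman rearrangement.

What is the reactant? It is an imidate, `C/[N:5]=[C:4](\C)[O:9][c:8]1cccc(OC)c1`. Its benzene ring carries two substituents, on carbons meta to each other: a methoxy group on one, and O9 on the other, which is C8. The remaining four ring carbons each bear a hydrogen. O9 links the ring to C4. C4 bears a methyl group and is joined by a double bond to N5, and N5 bears a methyl group of its own.

Which atoms are involved in the change? There are four of them, and in the reactant they make an open chain: C8, O9, C4, N5. The new bond joins the two ends of that chain, C8 and N5. The bond that is lost is the one between C8 and its neighbour in the chain, O9.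

What happens to the two bonds in the middle of the chain? O9-C4 rises to a double bond, and C4-N5 drops to a single bond. C4 remains attached to both O9 and N5, and it keeps its methyl group.

What is the product? It is `COc1ccc[c:8]([N:5](C)[C:4](C)=[O:9])c1`, a tertiary amide and an isomer of the reactant. The ring now bears nitrogen at C8, N5 bears the ring, its methyl group and C4, and O9 is the carbonyl oxygen on C4.

Both barriers are electronic energies in the gas phase, counted from the reactant at its lowest located minimum, on geometries from B3LYP-D3(BJ)/def2-SVP.

At M06-2X/def2-TZVP this step's barrier is 42.9 kcal/mol, at ωB97M-V/def2-TZVP 39.6 kcal/mol: a move by -3.3 kcal/mol. For that change the class's median is -3.1 kcal/mol over 117 steps computed alike; eight of ten lie between -3.9 kcal/mol and -2.7 kcal/mol; this step lies inside that span. What to allow for on a next step of this class computed alike: 0.8 kcal/mol around the barrier at M06-2X/def2-TZVP with the class's median added, as in eight of ten or more of these steps. On this step itself 42.9 kcal/mol with the median added gives 39.8 kcal/mol, 0.2 kcal/mol from the 39.6 kcal/mol at ωB97M-V/def2-TZVP: within that allowance; taken as it is, the barrier at M06-2X/def2-TZVP misses that at ωB97M-V/def2-TZVP by 3.3 kcal/mol; this step is one of the 117 steps counted.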